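We begin with what the forecaster could see: the structures of the two reacting molecules, the bonds that change, the level, the medium and the question put to it. It could see no number of the calculation: no energy, no length, no bond order, no charge. Let us stand where it stood and put the step on the board as drawn: `[CH2:7]=[O+:1][O-:6].CC(=O)O[CH:5]=[C:9](C)C>>CC(=O)O[C@H:5]1[O:6][O:1][CH2:7][C:9]1(C)C`.

The step drawn here, read from left to right, is a 1,3-dipolar cycloaddition of a carbonyl oxide to an alkene.

Partner A is `[CH2:7]=[O+:1][O-:6]`, which bears O1, O6 and C7, and partner B is `CC(=O)O[CH:5]=[C:9](C)C`, which bears C5 and C9.

Let us read the drawing slowly. In partner A the middle atom is O1, with a formal positive charge; C7 stands on one side of it, joined by a double bond, and O6 stands on the other, with a formal negative charge. In partner B a double bond joins C5 and C9; C5 carries the acetoxy group and one hydrogen, and C9 carries two methyl groups. The product as drawn holds a five-membered ring with two oxygens side by side. Two bonds form, C7-C9 and O6-C5. C7-O1 drops to a single bond, and C9-C5 drops to a single bond.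

Now the forecaster's line of thought, from this drawing alone. The forecaster reasoned from the acetoxy oxygen on C5. It expected that oxygen to push density toward C9, and it concluded that C9 would be the nucleophilic carbon. On the other molecule it expected the low-lying empty orbital to have its largest lobe on C7, and it judged O6 to be the less eager electrophile. The forecaster inferred that C7 should seek out C9. It expected C7-C9 to be clearly the shorter contact at the transition state, and it expected O6-C5 to trail at a longer distance. The forecaster assumed a large driving force, and it expected the addition to be facile. With that driving force the transition state should come early, with both contacts still long and the ring only sketched. The forecaster guessed one figure for the barrier and one length for each contact.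

We now open the calculation and take the questions in turn, geometry before energy. It locates a saddle point with a single imaginary frequency of 199i cm-1. What moves in that mode? Of the stretching of the two forming bonds in the imaginary mode, C7-C9 makes up 74%.

The optimised structure has C7-C9 at 2.39 Å at the transition state. The forecast of 2.15 Å for C7-C9 came out 0.24 Å too short.

The oxygen-carbon contact in the same structure comes out with O6-C5 at 2.50 Å. The forecast of 2.45 Å for O6-C5 came out 0.05 Å too short, which counts as a hit.

For scale, we write the finished ring beside these: C7-C9 at 1.54 Å at the product end of the path and O6-C5 at 1.39 Å.

How far have the bonds come? We need our terms on the board for that. By bond order is meant the Wiberg bond order in the IAO basis, by charge the IAO charge, at B3LYP-D3(BJ)/def2-SVP.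

The two new bonds appear with C7-C9 with a bond order of 0.21 at the transition state and O6-C5 with a bond order of 0.15. Of the two drawn double bonds we have C7-O1 with a bond order of 1.43 and C9-C5 with a bond order of 1.59. Now we put each new bond on its own scale. C7-C9 has covered 20% of the way to its product bond order, and O6-C5 has covered 13% of the way to its product bond order. On average the two forming bonds stand at 17% of their change in bond order. The calculation also records a synchronicity of 0.79 at the transition state. The blind forecast that the transition state would be early holds: the transition state is early.

Energy is the last question on the board, and we fix our terms for it once. Barriers are counted from the complex of the two partners; unless something else is named they are given in free energy (harmonic, 1 M), in the gas phase, at ωB97M-V/def2-TZVP//B3LYP-D3(BJ)/def2-SVP.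

Bending the two molecules into shape has its price. Partner A takes 4.0 kcal/mol of electronic energy to distort partner A into its transition-state shape at B3LYP-D3(BJ)/def2-SVP in the gas phase. Partner B takes 3.8 kcal/mol of electronic energy to distort partner B into its transition-state shape at B3LYP-D3(BJ)/def2-SVP in the gas phase. Opposite these we write an electronic interaction energy of -14.5 kcal/mol between the two distorted partners at the transition state at B3LYP-D3(BJ)/def2-SVP in the gas phase.

The whole step, end to end, brings a -61.2 kcal/mol reaction energy in free energy (harmonic, 1 M) between the minima at the two ends of the path at ωB97M-V/def2-TZVP//B3LYP-D3(BJ)/def2-SVP in the gas phase.

That leaves the climb itself, and the calculation gives a barrier in free energy (harmonic, 1 M) above the complex of the two partners at ωB97M-V/def2-TZVP//B3LYP-D3(BJ)/def2-SVP in the gas phase that comes to 5.4 kcal/mol. The blind forecast of 8.5 kcal/mol for the barrier in free energy (harmonic, 1 M) above the complex of the two partners at ωB97M-V/def2-TZVP//B3LYP-D3(BJ)/def2-SVP in the gas phase came out 3.1 kcal/mol too high.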